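`C/[N:6]=[N+:5](\C)[N-:2]C(=O)C(F)(F)F.FC(F)(F)[C:9]#[CH:8]`

Notes to self, structures before any numbers. In the three-nitrogen chain of the first reactant, N6 carries a methyl group and is drawn with a double bond to N5. N5 carries the second methyl group and the formal plus charge, and N2 carries the formal minus charge and a trifluoroacetyl group. In the alkyne, C9 carries a trifluoromethyl group and C8 carries a hydrogen.

The reaction as drawn: `C/[N:6]=[N+:5](\C)[N-:2]C(=O)C(F)(F)F.FC(F)(F)[C:9]#[CH:8]>>C[N:6]1[N:5](C)[N:2](C(=O)C(F)(F)F)[CH:8]=[C:9]1C(F)(F)F`.

As drawn, from left to right, this step is a 1,3-dipolar cycloaddition of an azimine to an alkyne.

Reading the labels across the arrow, N6 ends up joined to C9 and N2 to C8, so two bonds form and a ring of five atoms closes: N6, N5, N2, C8, C9. In the drawn ring, N6-N5 drops to a single bond and C9-C8 drops to a double bond. The formal charges on N5 and N2 are gone. Every substituent stays on its atom, so the trifluoromethyl group on C9 ends up next to N6, and C8 with its hydrogen ends up next to N2, which still holds the trifluoroacetyl group.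

That much comes from the drawing alone. Still open: where along the path does the transition state lie, how high is it, and do N2-C8 and N6-C9 change together or one after the other?

Two conventions for these notes. The level is B3LYP-D3(BJ)/def2-SVP in the gas phase and the energies are given in electronic energy, unless something else is named; a barrier is counted from the complex of the two partners. By bond order is meant the Wiberg bond order in the IAO basis, by charge the IAO charge.

Now along the path, with the two new bonds as the thing to watch. Where does the transition state lie? The transition state lies at 42% of the stretch of the path in which the bonds change. Look at the separations N6-C9 and N2-C8 there, and at the energy. At 42% of the stretch of the path in which the bonds change the electronic energy at B3LYP-D3(BJ)/def2-SVP in the gas phase is 12.8 kcal/mol above the complex of the two partners, with N6-C9 at 2.18 Å (bond order 0.32), N2-C8 at 2.11 Å (0.33).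

How high is that saddle point? The calculation gives a 12.8 kcal/mol barrier in electronic energy above the complex of the two partners at B3LYP-D3(BJ)/def2-SVP in the gas phase. Beside it stands a 15.2 kcal/mol barrier in electronic energy above the complex of the two partners at ωB97M-V/def2-TZVP//B3LYP-D3(BJ)/def2-SVP in the gas phase.

And how far have the bonds come at this spot? Judged by how far the bond changes have come, the transition state is early.

Do the two new bonds move together or one after the other? At the transition state, N2-C8 and N6-C9 are about equally far along. Over the whole stretch, each new bond has its own mark to read, the place where its change reaches the midpoint. N6-C9 is half changed at 59% of the stretch of the path in which the bonds change, and N2-C8 is half changed at 55% of that stretch.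

How many stages does the path pass through? The path has a single stage.

The next place to look lies beyond the saddle point, with the same two separations, the same two bond orders and the energy to read. At 96% of the stretch of the path in which the bonds change the electronic energy at B3LYP-D3(BJ)/def2-SVP in the gas phase is 30.9 kcal/mol below the complex of the two partners, with N6-C9 at 1.49 Å (bond order 1.03), N2-C8 at 1.50 Å (0.96). At 96% of that stretch the path is not yet at its end: the energy there lies 22.4 kcal/mol above the minimum at the product end of the path. The step as a whole comes out with a reaction energy of -53.3 kcal/mol in electronic energy between the minima at the two ends of the path at B3LYP-D3(BJ)/def2-SVP in the gas phase.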